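The forecaster could see the structures, the bonds that change, the level and the medium, and it saw no number of the calculation. The reactant `C[C@:2]1(c2c(F)c(F)c(F)c(F)c2F)[CH2:1][C:5](=O)[O:6]1` is a four-membered ring made of C1, C2, O6 and C5. C2 carries a methyl group and a pentafluorophenyl group and is bonded to the ring oxygen O6. C1 is a methylene carbon joined to the carbonyl carbon C5. The products are the alkene `[CH2:1]=[C:2](C)c1c(F)c(F)c(F)c(F)c1F` and carbon dioxide, `O=[C:5]=[O:6]`. To get there, C1-C5 breaks and C2-O6 breaks, while C1-C2 rises to a double bond and O6-C5 rises to a double bond.

The forecaster reasoned that a stretch of C2-O6 would put partial positive charge on a tertiary, benzylic carbon. It reasoned that the methyl group and the aryl ring would support that charge, while the departing carboxylate-like part would take negative charge onto oxygen. The carbon-oxygen bond was therefore expected to be stretched past the midpoint of its breaking at the transition state, and the carbon-carbon bond was expected to be only moderately elongated. The forecaster argued that one advanced bond, one lagging bond and a partly shortened alkene bond would place the transition state centrally on the path. For the barrier, the forecaster thought that the five fluorines would blunt the aryl ring's support of the cationic centre. It reasoned that the opening of the small ring would nevertheless keep the barrier moderate.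

The geometry comes before the energy. In the optimised ring the calculation has a C2-O6 distance of 1.47 Å at the reactant end of the path and a C1-C5 distance of 1.52 Å. The saddle point then shows a C2-O6 distance of 2.22 Å at the transition state. On this carbon-oxygen distance, the forecast of 2.15 Å for C2-O6 came out 0.07 Å too short, which counts as a hit. The second distance to ask about joins the methylene carbon and the carbonyl carbon. The optimised saddle point has a C1-C5 distance of 1.73 Å. The forecast of 1.95 Å for C1-C5 came out 0.22 Å too long.

Lengths alone leave open how much bonding remains, and for that question charges are IAO charges and bond orders are Wiberg bond orders in the IAO basis, at B3LYP-D3(BJ)/def2-SVP. The analysis of the saddle point yields a bond order of 0.16 for C2-O6 at the transition state and a bond order of 0.62 for C1-C5. The other two ring bonds stand at a bond order of 1.22 for C1-C2 and a bond order of 1.48 for O6-C5. Put as progress, C2-O6 has made 82% of its change in bond order, and C1-C5 has made 35% of its change in bond order. On average the two breaking bonds stand at 59% of their change in bond order. Concerning where the saddle point lies on the path: the blind forecast that the transition state would be central holds: the transition state is central.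

The charges of two ring atoms complete the description: the analysis assigns -0.36 e on O6 at the reactant end of the path and -0.54 e on O6 at the transition state. The substituted carbon has 0.24 e on C2 at the reactant end of the path and 0.24 e on C2 at the transition state.

What remains is the energy, and here energies are given in electronic energy with zero-point energy at ωB97M-V/def2-TZVP//B3LYP-D3(BJ)/def2-SVP in the gas phase, unless something else is named, and a barrier is counted from the reactant at its lowest located minimum. The fragmentation into alkene and carbon dioxide has a reaction energy in electronic energy with zero-point energy between the separate, relaxed molecules of the two sides at ωB97M-V/def2-TZVP//B3LYP-D3(BJ)/def2-SVP in the gas phase that comes to -12.3 kcal/mol. The climb to the saddle point is a barrier in electronic energy with zero-point energy above the reactant at its lowest located minimum at ωB97M-V/def2-TZVP//B3LYP-D3(BJ)/def2-SVP in the gas phase that comes to 38.2 kcal/mol. As to this height, the blind forecast of 33.0 kcal/mol for the barrier in electronic energy with zero-point energy above the reactant at its lowest located minimum at ωB97M-V/def2-TZVP//B3LYP-D3(BJ)/def2-SVP in the gas phase came out 5.2 kcal/mol too low.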